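What happens to the barrier of this ring closure when the methoxymethyl group on the alkyne is exchanged for a cyclopropyl group?

Start with what the drawing shows. Both members share one partner, `Fc1ccc([C:9]#[N+:6][CH2-:8])cc1`. In it, C9 carries the fluorinated aryl ring and is joined to N6, and N6 is joined to the methylene end C8. N6 bears the formal positive charge and C8 the formal negative one. The other partner is the methoxymethyl alkyne `COC[C:3]#[CH:5]` or the cyclopropyl alkyne `C1CC1[C:3]#[CH:5]`. In each of them C5 is the terminal carbon with its hydrogen, and C3 carries the group that varies. The reaction as drawn for the methoxymethyl member is `Fc1ccc([C:9]#[N+:6][CH2-:8])cc1.COC[C:3]#[CH:5]>>COC[C:3]1=[CH:5][C:9](c2ccc(F)cc2)=[N:6][CH2:8]1`. C9-C5 forms and C8-C3 forms, and these two new bonds close a ring. The product is a five-membered ring with one nitrogen in it.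

The whole change therefore sits on C3, an atom that gains a bond. In the methoxymethyl group, a methylene stands between C3 and the oxygen. In the cyclopropyl group, a ring carbon is bonded directly to C3.

The forecaster reasoned that the step would be governed mainly by how the alkyne accepts electron density. It reasoned that the oxygen of the methoxymethyl group would make the alkyne a somewhat better acceptor by inductive pull. The forecaster pictured the cyclopropyl group as a mild pi donor through its bent ring bonds. That donation should make C3 less receptive to the approaching C8. The forecaster thought both effects would point the same way. The forecaster expected the methoxymethyl member to have the lower barrier and guessed a definite gap between the two.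

Unless something else is named, barriers are counted from the separated molecules and given in electronic energy, in the gas phase, at ωB97M-V/def2-TZVP//B3LYP-D3(BJ)/def2-SVP. On the direction of the effect, the blind forecast that the methoxymethyl member would have the lower barrier holds: the barrier in electronic energy above the separated molecules at ωB97M-V/def2-TZVP//B3LYP-D3(BJ)/def2-SVP in the gas phase for the methoxymethyl member, 7.2 kcal/mol, is lower than that for the cyclopropyl member, 9.8 kcal/mol. The blind forecast of 1.5 kcal/mol for the gap by which the methoxymethyl member would lie below the other, both barriers taken in electronic energy above the separated molecules at ωB97M-V/def2-TZVP//B3LYP-D3(BJ)/def2-SVP in the gas phase, came out 1.1 kcal/mol too small, which counts as a hit. Read from one member to the other, the barrier in electronic energy above the separated molecules at ωB97M-V/def2-TZVP//B3LYP-D3(BJ)/def2-SVP in the gas phase of the cyclopropyl member lies 2.6 kcal/mol above that of the methoxymethyl member.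

Now look at the two transition states. Bond orders are Wiberg bond orders in the IAO basis, at B3LYP-D3(BJ)/def2-SVP. The bond on the atom that carries the group is C8-C3, and its partner C9-C5 forms at the terminal carbon. Take each member in turn. At the transition state of the methoxymethyl member, C9-C5 and C8-C3 are about equally far along. At the transition state of the cyclopropyl member, C8-C3 and C9-C5 are about equally far along. Along the whole path, the transition state is early in both members. Setting the two side by side, the two members are about the same in the mean share of their change in bond order that the two forming bonds have made, the share of its change in bond order that C9-C5 has made, the share of its change in bond order that C8-C3 has made and the synchronicity, all at the transition state.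

Where does the step end? The reaction energy in electronic energy between the separate, relaxed molecules of the two sides at ωB97M-V/def2-TZVP//B3LYP-D3(BJ)/def2-SVP in the gas phase for the cyclopropyl member, -96.4 kcal/mol, is higher than that for the methoxymethyl member, -97.7 kcal/mol.

One last look at the two barriers, now from the method that gave the geometries: the barrier in electronic energy above the separated molecules at B3LYP-D3(BJ)/def2-SVP in the gas phase for the methoxymethyl member, 4.3 kcal/mol, is lower than that for the cyclopropyl member, 7.2 kcal/mol.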